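What can be trusted before any calculation is the drawing, so start there. The reaction as drawn is `Br[C:1]([CH:8]=[CH2:5])=[CH2:9].Fc1c(F)c(F)c(C[CH:7]=[O:4])c(F)c1F>>Fc1c(F)c(F)c(C[C@H:7]2[CH2:5][CH:8]=[C:1](Br)[CH2:9][O:4]2)c(F)c1F`. The diene `[CH2:5]=[CH:8][C:1](=[CH2:9])Br` bears bromine on C1, and its two ends are C5 and C9. The aldehyde supplies C7 and O4 as the two-atom partner. Two bonds form, C5-C7 and C9-O4, and they close a ring of six atoms in the product. C7-O4, C5-C8 and C1-C9 drop to single bonds, and C8-C1 rises to a double bond.

Two aldehydes are compared: `[O:4]=[CH:7]Cc1c(F)c(F)c(F)c(F)c1F`, the pentafluorophenyl member, and `CN(C)C(=O)C[CH:7]=[O:4]`, the dimethylcarbamoyl member. The methylene stands next to C7, and the varied group stands on that methylene, on no atom that gains a bond.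

What should a change at this distance do? The forecaster reasoned that pulling electron density from C7 would make the aldehyde a better acceptor and lower the barrier. It thought that donation from the nitrogen lone pair would leave the dimethylcarbamoyl group a mild withdrawing group. The forecaster reasoned that the five fluorines would deplete C7 more effectively through the methylene. It pictured the flat ring lying across the diene and expected that contact to stabilise the transition state. The forecaster concluded that the pentafluorophenyl aldehyde would have the lower barrier, and it guessed a definite size for the gap.

Energies are given in electronic energy at ωB97M-V/def2-TZVP//B3LYP-D3(BJ)/def2-SVP in the gas phase and a barrier is counted from the separated molecules, unless something else is named. Concerning the ordering of the two members, the blind forecast that the pentafluorophenyl member would have the lower barrier holds: the barrier in electronic energy above the separated molecules at ωB97M-V/def2-TZVP//B3LYP-D3(BJ)/def2-SVP in the gas phase for the dimethylcarbamoyl member, 25.3 kcal/mol, is higher than that for the pentafluorophenyl member, 23.7 kcal/mol. How wide is the gap? In the calculation, the barrier in electronic energy above the separated molecules at ωB97M-V/def2-TZVP//B3LYP-D3(BJ)/def2-SVP in the gas phase of the pentafluorophenyl member lies 1.6 kcal/mol below that of the dimethylcarbamoyl member. As for the size of that gap, the blind forecast of 2.0 kcal/mol for the gap by which the pentafluorophenyl member would lie below the other, both barriers taken in electronic energy above the separated molecules at ωB97M-V/def2-TZVP//B3LYP-D3(BJ)/def2-SVP in the gas phase, came out 0.4 kcal/mol too large, which counts as a hit.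

A gap in energy is one number; the structures at the saddle point still have to be looked at. The varied group stands by C7, and the bond to ask about is C5-C7. Then comes C9-O4, at the other end of the ring being closed, and the charges on the four atoms of these bonds belong to the same question. How far has each bond come in the two members? Bond orders are Wiberg bond orders in the IAO basis and charges are IAO charges, at B3LYP-D3(BJ)/def2-SVP. The two members are about the same in the share of its change in bond order that C5-C7 has made, the share of its change in bond order that C9-O4 has made, the charge on C5, the charge on C9, the charge on C7 and the charge on O4, all at the transition state.

Where on the path does the saddle point stand? The transition state is central in both members.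

And where does each member's step end, once the ring is closed? The reaction energy in electronic energy between the separate, relaxed molecules of the two sides at ωB97M-V/def2-TZVP//B3LYP-D3(BJ)/def2-SVP in the gas phase for the dimethylcarbamoyl member, -29.5 kcal/mol, and that for the pentafluorophenyl member, -30.0 kcal/mol, are about the same.

A sceptic also asks what the barriers look like at the level that supplied the geometries. The barrier in electronic energy above the separated molecules at B3LYP-D3(BJ)/def2-SVP in the gas phase for the dimethylcarbamoyl member, 19.7 kcal/mol, is higher than that for the pentafluorophenyl member, 16.3 kcal/mol.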